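`C[N:3]([N:6]=[CH2:1])[CH:7]=O`

C7-N6 has to be made and N3-C7 has to be broken in this reaction: `C[N:3]([N:6]=[CH2:1])[CH:7]=O>>C[N-:3][N+:6]([CH:7]=O)=[CH2:1]`. What changes in this step is this: a carbon-nitrogen bond forms and a carbon-nitrogen bond breaks; the class of this step holds steps that start from one molecule, taken from two public data sets and computed anew, that share one pattern of such changes with it. In the steps of one class the same bonds change and the same ones share an atom; the members have at most 9 non-hydrogen atoms. The reactant is an open chain of six non-hydrogen atoms, with two nitrogens, N3 and N6, joined by a single bond. N3 has three neighbours: a methyl group, N6 and the formyl carbon C7. C7 bears one hydrogen and a double bond to oxygen, and with N3 beside it that unit is a formamide group. N6 has two neighbours, N3 and the methylene carbon C1, and its bond to C1 is drawn double. C1 bears two hydrogens. Every atom in the reactant is drawn without a formal charge. The formyl group is the unit that changes place: N3-C7 breaks, and the same carbon C7 ends up on the next nitrogen along through the new bond C7-N6. In the product N6 bears the formyl group, the methylene carbon and N3, and it carries a formal positive charge. N3 now bears the methyl group and N6, with a formal negative charge. Measured from the minimum at the reactant end of the path, the two barriers share one level, B3LYP-D3(BJ)/def2-SVP, which also gave geometries and harmonic frequencies; the gas counts as ideal, 1 atm, 298.15 K; in this class one molecule passes through the saddle point. From electronic to Gibbs free energy a barrier adds three changes: zero-point energy, thermal enthalpy, and entropy times minus the temperature. In electronic energy the barrier is 55.0 kcal/mol, in free energy 53.1 kcal/mol: this step's correction comes to -1.9 kcal/mol. 49 of this class's steps give a median correction of -1.8 kcal/mol; their middle four fifths span -3.2 kcal/mol to -1.0 kcal/mol; the step told here lies inside that range. On a further step of the class take 1.8 kcal/mol off the electronic barrier and keep a margin of 1.4 kcal/mol: that held in at least four of five counted steps. The rule's answer for this step is 53.2 kcal/mol, the calculated barrier 53.1 kcal/mol; they part by 0.1 kcal/mol: inside the margin.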